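`O=C(OCC)/[CH:1]=[CH:3]/[C@@H](CCC=C(C)C)C.[CH:2]1[CH:5]=[CH:9]C[CH:8]=1.S=C(Nc1cc(cc(c1)C(F)(F)F)C(F)(F)F)Nc1cc(cc(C(F)(F)F)c1)C(F)(F)F`

What barrier and what lengths of C3-C8 and C1-C9 at the saddle belong to the step `O=C(OCC)/[CH:1]=[CH:3]/[C@@H](CCC=C(C)C)C.[CH:2]1[CH:5]=[CH:9]C[CH:8]=1.S=C(Nc1cc(cc(c1)C(F)(F)F)C(F)(F)F)Nc1cc(cc(C(F)(F)F)c1)C(F)(F)F>>CCOC(=O)[C@@H:1]1[C@H:9]2C[C@@H:8]([C@H:3]1[C@@H](CCC=C(C)C)C)[CH:2]=[CH:5]2.c1c(C(F)(F)F)cc(cc1C(F)(F)F)NC(=S)Nc1cc(cc(c1)C(F)(F)F)C(F)(F)F`?

The forecaster pictured the cyclopentadiene adding across the alkene of the substrate, with the carbonyl oxygen of the ester bound by the two nitrogen-hydrogen groups of the diaryl thiourea. The forecaster was given the drawings, the bonds that change, the method and the questions, and no number. The forecaster reasoned that this double contact would draw electron density through the ester group and lower the acceptor orbital of the alkene. The forecaster judged that polarisation would make C3 the more electrophilic end of the alkene. It reasoned that C3-C8 should therefore run ahead of C1-C9, and it expected the contact at the ester to increase this difference. The forecaster thought that the branched alkyl group on C3 would oppose approach and would donate electron density to the alkene. It concluded that this should keep C3-C8 from becoming very short and limit the difference. It expected C3-C8 to remain the shorter of the two bonds at the saddle point.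

Turning to the barrier, the forecaster reasoned that a diene fixed in its ring should react readily. It thought that the alkyl group on C3 should slow the reaction noticeably for both spatial and electronic reasons. It reasoned that attraction among the three partners before reaction would bring no lower apparent barrier. It expected contacts between them to remain at the transition state, and it expected the thiourea contact to strengthen as charge moved toward the ester. The forecaster judged that these two effects should reduce the barrier.

In kind, the step is a Diels-Alder reaction of an unsaturated carbonyl compound with a thiourea beside it. The origin of both energies and geometries is the neural network potential OrbMol v2. The potential approximates ωB97M-V with def2-TZVPD. Geometries and energies both carry a correction from a small network taught on like steps at the potential's target DFT level. For the energies, the zero is the minimum at the start of the path, in gas-phase electronic energy; in that minimum the molecules form one complex. The calculation returns a reaction energy of -18.6 kcal/mol between the path's two minima, the products lying together as one complex. For the climb to the saddle point it finds a barrier that comes to 22.1 kcal/mol. The blind guess of 18.0 kcal/mol for the barrier lies 4.1 kcal/mol under the calculated value. Only one starting arrangement and conformer of the partners was followed.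

In the product as drawn, C3-C8 and C1-C9 are new bonds; C1-C3, C8-C2 and C5-C9 drop to a single bond and C2-C5 turns into a double bond. On the bonds, the bond orders are Wiberg values, by GFN2-xTB. The saddle point carries a C3-C8 bond order of 0.42 in the transition structure and a C1-C9 bond order of 0.24. The alkene of the substrate shows a C1-C3 bond order of 1.40. The ring of the cyclopentadiene shows a C8-C2 bond order of 1.41, a C2-C5 bond order of 1.41 and a C5-C9 bond order of 1.49.

The optimised structure has C3-C8 measuring 2.07 Å in the transition structure. The guess of 2.12 Å for C3-C8 is 0.05 Å longer than the calculated value. The other new bond stands at a C1-C9 distance of 2.35 Å at the transition state. The guess of 2.38 Å for C1-C9 is 0.03 Å longer than the calculated value. The drawing leaves out a hydrogen bond from a hydrogen on nitrogen of the diaryl thiourea to a carbonyl oxygen, present at all three points. A hydrogen bond that is not drawn joins another hydrogen on nitrogen of the diaryl thiourea to a carbonyl oxygen at all three points. The carbonyl group on the alkene lies under the diene (endo), and the other approach is not told here.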